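We begin at the reactant end of the path, with both partners on the board and the whole step written out: `C/[N+:3]([CH2-:8])=[CH:9]\[C:5](C)=O.COC(=O)O[CH:7]=[CH2:1]>>COC(=O)O[C@H:7]1[CH2:8][N:3](C)[C@H:9]([C:5](C)=O)[CH2:1]1`

As drawn, from left to right, this step is a 1,3-dipolar cycloaddition of an azomethine ylide to an alkene.

Let us read the left-hand partner atom by atom. N3 carries a methyl group and a formal plus charge. C8 is a methylene end with a formal minus charge, and it is bonded to N3. C9 is doubly bonded to N3, holds one hydrogen and carries an acetyl group, whose carbonyl carbon is C5. Now the right-hand partner. C1 is a terminal methylene carbon, doubly bonded to C7, and C7 holds one hydrogen and the methoxycarbonyloxy group.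

Across the arrow, two bonds form: C9-C1 and C8-C7. C1-C7 drops to a single bond, and so does N3-C9. C9-C5 and C8-N3 are drawn single on both sides of the arrow. The product as drawn holds a five-membered ring with one nitrogen in it. Going round that ring, we meet C7, C8, N3, C9, C1 and then C7 again. The acetyl group stays on C9, the methoxycarbonyloxy group on C7 and the methyl group on N3.

We fix our terms now, with the board still clean of numbers. The setting, unless another is named: electronic energy, B3LYP-D3(BJ)/def2-SVP, the gas phase, with a barrier measured from the complex of the two partners. By bond order is meant the Wiberg bond order in the IAO basis. Along the path the bonds change in one stage.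

Along the computed path we keep our eyes on the pairs C9 with C1 and C8 with C7: once 24% of the stretch of the path in which the bonds change lies behind, the electronic energy at B3LYP-D3(BJ)/def2-SVP in the gas phase has come to 5.1 kcal/mol above the complex of the two partners; C9-C1 measures 2.63 Å (bond order 0.11), C8-C7 measures 2.56 Å (0.12).

Where does the transition state lie? 45% of the stretch of the path in which the bonds change lies before the transition state.

How high does it stand? The calculation finds a 7.9 kcal/mol barrier in electronic energy above the complex of the two partners at B3LYP-D3(BJ)/def2-SVP in the gas phase. Right beside it we write an 8.7 kcal/mol barrier in electronic energy above the complex of the two partners at ωB97M-V/def2-TZVP//B3LYP-D3(BJ)/def2-SVP in the gas phase.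

How far have the two forming bonds come at the transition state? The two forming bonds have made 31% of their change in bond order at the transition state, on average: by that measure (under 40% early, over 60% late) it is early; where it lies on the way, in per cent of the stretch, is another measure.

Our eyes go once more to C9-C1 and C8-C7 on the computed path: once 50% of the stretch of the path in which the bonds change lies behind, the electronic energy at B3LYP-D3(BJ)/def2-SVP in the gas phase has come to 7.4 kcal/mol above the complex of the two partners; C9-C1 measures 2.35 Å (bond order 0.35), C8-C7 measures 2.18 Å (0.43). The path goes on beyond the point at 50% of that stretch: the energy there is still 49.9 kcal/mol above the minimum at the product end of the path. In the calculation the step has a reaction energy that comes to -42.5 kcal/mol in electronic energy between the minima at the two ends of the path at B3LYP-D3(BJ)/def2-SVP in the gas phase. B3LYP-D3(BJ)/def2-SVP puts this step's reaction energy too high: on the same geometries ωB97M-V/def2-TZVP gives -53.7 kcal/mol.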